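In `CC[C:3]#[N+:2][CH2-:5].CCC/[CH:6]=[CH:1]/C>>CCC[C@@H:6]1[C:3](CC)=[N:2][CH2:5][C@H:1]1C`, two bonds have to form, C3-C6 and C5-C1. Nothing is drawn as breaking outright, but C6-C1 drops to a single bond and C3-N2 goes from a triple to a double bond. C3 carries the ethyl group and C5 is a methylene end, while C6 carries the propyl group and C1 the methyl group. The product holds a five-membered ring with one nitrogen in it. As drawn, from left to right, this step is a 1,3-dipolar cycloaddition of a nitrile ylide to an alkene.

What has to be known before any barrier for this step can be trusted as a number? To begin with, where the structures come from: the saddle point and the minima on both sides were optimised at B3LYP-D3(BJ)/def2-SVP, and every other level here is a single point on those geometries. How high is the barrier at the geometry's own level? How much does the number change when the structures stay as they are and only the energy evaluation is replaced? And what becomes of the reaction energy under the same replacement? Energies are given in electronic energy at B3LYP-D3(BJ)/def2-SVP in the gas phase and a barrier is counted from the separated molecules, unless something else is named.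

A sceptic asks for the differences before the values, taking one functional with its two basis sets and then the other functional with its two. For the opening single point, in electronic energy in the gas phase, the change from B3LYP-D3(BJ)/def2-SVP to B3LYP/6-31G(d)//B3LYP-D3(BJ)/def2-SVP raises the barrier, counted from the separated molecules, by 5.8 kcal/mol (this shift includes the effect of dropping the dispersion correction). With the other basis set of that functional, in electronic energy in the gas phase, the change from B3LYP-D3(BJ)/def2-SVP to B3LYP/def2-SVP//B3LYP-D3(BJ)/def2-SVP raises the barrier, counted from the separated molecules, by 7.0 kcal/mol. Turning to the second functional, in electronic energy in the gas phase, the change from B3LYP-D3(BJ)/def2-SVP to ωB97X-D/def2-SVP//B3LYP-D3(BJ)/def2-SVP raises the barrier, counted from the separated molecules, by 2.2 kcal/mol. With its other basis set, in electronic energy in the gas phase, the change from B3LYP-D3(BJ)/def2-SVP to ωB97X-D/def2-TZVP//B3LYP-D3(BJ)/def2-SVP raises the barrier, counted from the separated molecules, by 3.8 kcal/mol.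

A shift still leaves open what the barriers themselves are, so each level now needs its own value. Here they stand in the same order, headed by the geometry's own level: with the saddle point and the minima on both sides kept as optimised at B3LYP-D3(BJ)/def2-SVP, the barrier in electronic energy above the separated molecules in the gas phase comes to 5.8 kcal/mol at B3LYP-D3(BJ)/def2-SVP, 11.6 kcal/mol at B3LYP/6-31G(d), 12.8 kcal/mol at B3LYP/def2-SVP, 8.0 kcal/mol at ωB97X-D/def2-SVP and 9.6 kcal/mol at ωB97X-D/def2-TZVP.

The saddle point is one question and the far end of the path another. What separates the relaxed molecules of the two sides? The calculation finds a -70.1 kcal/mol reaction energy at B3LYP-D3(BJ)/def2-SVP in the gas phase, in electronic energy, between the separate, relaxed molecules of the two sides. The opening single point brings a -64.9 kcal/mol reaction energy at B3LYP/6-31G(d)//B3LYP-D3(BJ)/def2-SVP in the gas phase, in electronic energy, between the separate, relaxed molecules of the two sides. Beside it stands a -62.0 kcal/mol reaction energy at B3LYP/def2-SVP//B3LYP-D3(BJ)/def2-SVP in the gas phase, in electronic energy, between the separate, relaxed molecules of the two sides. The second functional opens with a -80.1 kcal/mol reaction energy at ωB97X-D/def2-SVP//B3LYP-D3(BJ)/def2-SVP in the gas phase, in electronic energy, between the separate, relaxed molecules of the two sides. Its other basis set gives a -75.5 kcal/mol reaction energy at ωB97X-D/def2-TZVP//B3LYP-D3(BJ)/def2-SVP in the gas phase, in electronic energy, between the separate, relaxed molecules of the two sides.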